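`COc1cccc([N:2]2[CH2:7][C:3]2(C#N)C#N)c1`

C3-C7 and N2-C7 are the bonds that have to change in `COc1cccc([N:2]2[CH2:7][C:3]2(C#N)C#N)c1>>COc1cccc([N+:2](=[CH2:7])[C-:3](C#N)C#N)c1`. C3-C7 breaks, and N2-C7 rises to a double bond. Let us read the left side slowly. We have a three-membered ring made of one nitrogen and two carbons. The nitrogen, N2, carries an aryl ring with a methoxy group in the meta position. C3 bears both cyano groups, and C7 is a methylene carbon with its two hydrogens. Now the right side. The three-membered ring is gone. N2 keeps its aryl ring and its link to C3, and C7 is attached to N2 alone, as a methylene end. N2 has a formal positive charge, C3 has a formal negative charge, and C3 still holds both cyano groups. The aryl ring and its methoxy group are drawn the same on both sides of the arrow, and the labels on the reacting atoms stop at N2, C3 and C7, so those three atoms are the ones we follow.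

As drawn, from left to right, this step is a ring opening of an aziridine to an azomethine ylide.

We have several things to ask as we walk along the path, and we take them as they come. We fix our conventions now. Here energies are given in electronic energy at B3LYP-D3(BJ)/def2-SVP in the gas phase, unless something else is named, and a barrier is counted from the minimum at the reactant end of the path. For what we say about the bonds, the bond orders are of Wiberg's kind, in the IAO basis.

We put our eyes on C3, C7 and the bond between them: 26% into the stretch of the path in which the bonds change, the electronic energy at B3LYP-D3(BJ)/def2-SVP in the gas phase stands at 15.6 kcal/mol above the minimum at the reactant end of the path; C3-C7 is 1.75 Å long (bond order 0.78). Where does C3-C7 reach the middle of its change? C3-C7 reaches half of its change at 57% of the stretch of the path in which the bonds change. Where does the transition state lie? The transition state lies at 63% of that stretch. What kind of transition state is this? Judged by how far the bond changes have come, the transition state is central. Do the bond changes come in a single run or in separate stages? Along the path the bonds change in one stage.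

How high is the transition state? The calculation gives a 24.0 kcal/mol barrier in electronic energy above the minimum at the reactant end of the path at B3LYP-D3(BJ)/def2-SVP in the gas phase. Beside it stands a 31.9 kcal/mol barrier in electronic energy above the minimum at the reactant end of the path at ωB97M-V/def2-TZVP//B3LYP-D3(BJ)/def2-SVP in the gas phase.

Now we go on along the path and look once more at C3-C7: 75% into the stretch of the path in which the bonds change, the electronic energy at B3LYP-D3(BJ)/def2-SVP in the gas phase stands at 23.3 kcal/mol above the minimum at the reactant end of the path; C3-C7 is 2.07 Å long (bond order 0.41). The point at 75% of that stretch is not the path's end: its energy stands 25.3 kcal/mol above the minimum at the product end of the path. The step comes out at a -2.0 kcal/mol reaction energy in electronic energy between the minima at the two ends of the path at B3LYP-D3(BJ)/def2-SVP in the gas phase. With the geometries unchanged, a better level, ωB97M-V/def2-TZVP, gives this step a reaction energy of +6.3 kcal/mol. In electronic energy the step is therefore uphill, not downhill.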